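Groups first, reading `c1ccc(O[C:8]([CH:4]=[C:9]=[O:3])=[O:5])cc1.c1csc([CH:10]=[O:2])c1>>c1ccc(O[C:8]2=[CH:4][C:9](=[O:3])[O:2][C@@H:10](c3cccs3)[O:5]2)cc1`: C8 carries the phenoxy group and the carbonyl oxygen O5, and its neighbour C4 links over to the ketene carbon C9, which holds O3. On the other side, the aldehyde carbon C10 carries the thienyl ring and its oxygen O2. O5-C10 forms and C9-O2 forms, so two bonds form. C10-O2 drops to a single bond, C4-C9 drops to a single bond and O5-C8 drops to a single bond, while C8-C4 rises to a double bond. The step drawn here, read from left to right, is a [4+2] cycloaddition of an alpha-oxoketene with a carbonyl compound to a 1,3-dioxin-4-one.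

How high is the barrier to this step, and which number deserves that name? What kind of energy is meant, and from which zero is it counted? The level is ωB97M-V/def2-TZVP//B3LYP-D3(BJ)/def2-SVP in the gas phase and the energies are given in electronic energy, unless something else is named; a barrier is counted from the separated molecules. On that convention the step has a barrier of 5.8 kcal/mol in electronic energy above the separated molecules at ωB97M-V/def2-TZVP//B3LYP-D3(BJ)/def2-SVP in the gas phase. Zero-point energy comes next, and the step carries a barrier of 7.6 kcal/mol in electronic energy with zero-point energy above the separated molecules at ωB97M-V/def2-TZVP//B3LYP-D3(BJ)/def2-SVP in the gas phase.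

The enthalpy of activation is the heat content of the saddle point minus that of the starting point, at constant pressure. The calculation places a barrier of 7.0 kcal/mol in enthalpy above the separated molecules at ωB97M-V/def2-TZVP//B3LYP-D3(BJ)/def2-SVP in the gas phase here. Free energy is the next kind, and the step has a barrier of 20.7 kcal/mol in free energy (harmonic, 1 atm) above the separated molecules at ωB97M-V/def2-TZVP//B3LYP-D3(BJ)/def2-SVP in the gas phase. Now the low modes: the step shows a barrier of 22.0 kcal/mol in free energy (low modes after Grimme, 1 atm) above the separated molecules at ωB97M-V/def2-TZVP//B3LYP-D3(BJ)/def2-SVP in the gas phase. The standard state comes last, first for the harmonic treatment, with a barrier of 18.8 kcal/mol in free energy (harmonic, 1 M) above the separated molecules at ωB97M-V/def2-TZVP//B3LYP-D3(BJ)/def2-SVP in the gas phase, then for the low-mode treatment, with a barrier of 20.1 kcal/mol in free energy (low modes after Grimme, 1 M) above the separated molecules at ωB97M-V/def2-TZVP//B3LYP-D3(BJ)/def2-SVP in the gas phase.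

From where else can the count start? The two partners also form a complex, and that minimum is the other zero. The step then has a barrier of 12.2 kcal/mol in electronic energy above the complex of the two partners at ωB97M-V/def2-TZVP//B3LYP-D3(BJ)/def2-SVP in the gas phase. The free-energy counterpart is a barrier of 14.0 kcal/mol in free energy (low modes after Grimme, 1 atm) above the complex of the two partners at ωB97M-V/def2-TZVP//B3LYP-D3(BJ)/def2-SVP in the gas phase. How far apart do the two zeros lie? Counted from the complex of the two partners the barrier in electronic energy at B3LYP-D3(BJ)/def2-SVP in the gas phase is 9.6 kcal/mol higher than counted from the separated molecules. One caution: in a basis of this size each partner borrows the other's basis functions once the two are close, which lowers the complex and the transition state by a few kcal/mol against the separated molecules (basis-set superposition).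

Where does the step lead? The path has a reaction energy in electronic energy between the minima at the two ends of the path at B3LYP-D3(BJ)/def2-SVP in the gas phase that comes to -4.5 kcal/mol. It also has a reaction energy in electronic energy between the minima at the two ends of the path at ωB97M-V/def2-TZVP//B3LYP-D3(BJ)/def2-SVP in the gas phase that comes to -8.5 kcal/mol.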